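`CO[C:4]1=[CH:7][CH:5]=[CH:9]C1.O=C[C:3](Br)=[CH2:2]`

Before any number is quoted, what has to happen to the atoms? C4-C2 forms and C9-C3 forms. These two new bonds join the diene `CO[C:4]1=[CH:7][CH:5]=[CH:9]C1` to the bromo-substituted alkene `[CH2:2]=[C:3](Br)C=O`. Within the diene, C4-C7 drops to a single bond, C5-C9 drops to a single bond, and C7-C5 rises to a double bond. In the alkene, C2-C3 drops to a single bond. C4 carries the methoxy group, and C3 carries both the bromine and the aldehyde group. The labelled reaction is `CO[C:4]1=[CH:7][CH:5]=[CH:9]C1.O=C[C:3](Br)=[CH2:2]>>CO[C@:4]12C[C@H:9]([CH:5]=[CH:7]1)[C@:3](Br)(C=O)[CH2:2]2`. At the transition state the reacting atoms form a ring of six atoms, in the endo arrangement, with the aldehyde's carbonyl group s-cis to the reacting C2-C3 double bond.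

How high is the barrier? A sceptic cannot accept a figure until its terms are fixed: which kind of energy, which method, which medium, and which starting point of the count. Let that be settled at the outset: energies are given in electronic energy at ωB97M-V/def2-TZVP//B3LYP-D3(BJ)/def2-SVP in the gas phase, unless something else is named, and a barrier is counted from the separated molecules. On those terms the saddle point stands at a 12.5 kcal/mol barrier in electronic energy above the separated molecules at ωB97M-V/def2-TZVP//B3LYP-D3(BJ)/def2-SVP in the gas phase.

Is that the one value this saddle point can bear? The two partners can meet in a complex on the way to the transition state, and that complex is a starting point of its own. Counted from there, the calculation finds an 18.2 kcal/mol barrier in electronic energy above the complex of the two partners at ωB97M-V/def2-TZVP//B3LYP-D3(BJ)/def2-SVP in the gas phase. How far apart do the two zeros lie at the level of the geometries themselves? There, counted from the complex of the two partners the barrier in electronic energy at B3LYP-D3(BJ)/def2-SVP in the gas phase is 8.2 kcal/mol higher than counted from the separated molecules. Keep basis-set superposition in mind: with a double-zeta basis, partners that sit close use each other's basis functions, so the complex and the saddle point both come out a few kcal/mol too low relative to the separated molecules.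

What do other methods make of the same geometries? Side by side, the barrier in electronic energy above the separated molecules in the gas phase, always with the saddle point and the minima on both sides as optimised at B3LYP-D3(BJ)/def2-SVP, comes to 6.6 kcal/mol at B3LYP-D3(BJ)/def2-SVP, 12.5 kcal/mol at M06-2X/def2-TZVP, 14.8 kcal/mol at ωB97X-D/def2-TZVP and 12.5 kcal/mol at ωB97M-V/def2-TZVP. How does each stand against the geometry's own level? For one of them, set against B3LYP-D3(BJ)/def2-SVP, M06-2X/def2-TZVP//B3LYP-D3(BJ)/def2-SVP raises the barrier, counted from the separated molecules, by 5.8 kcal/mol, both in electronic energy in the gas phase. For another, set against B3LYP-D3(BJ)/def2-SVP, ωB97X-D/def2-TZVP//B3LYP-D3(BJ)/def2-SVP raises the barrier, counted from the separated molecules, by 8.2 kcal/mol, both in electronic energy in the gas phase.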